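`C/[C:5](=[N:1]\c1ccccc1)[N-:8][N+:2]#[C:4]c1cccnc1`

How high is the barrier to ring closure when the group on C4 changes from 3-pyridyl to (methoxycarbonyl)methyl, and what changes with it at the transition state? For the 3-pyridyl member the step is `C/[C:5](=[N:1]\c1ccccc1)[N-:8][N+:2]#[C:4]c1cccnc1>>C[c:5]1[n:1](-c2ccccc2)[c:4](-c2cccnc2)[n:2][n:8]1`. The open-chain reactant has a triple bond between C4 and N2, a positive formal charge on N2, a negative one on N8, and a double bond between C5 and N1. N1 carries a phenyl group and C5 a methyl group. C4 and N1 stand at the two ends of this chain, so C4-N1 closes the ring. The product `Cc1nnc(-c2cccnc2)n1-c1ccccc1` holds a five-membered ring.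

The second member, `COC(=O)C[C:4]#[N+:2][N-:8]/[C:5](C)=[N:1]/c1ccccc1`, is the same chain in every part but one: the 3-pyridyl ring on C4 gives way to a (methoxycarbonyl)methyl group, joined to C4 through its methylene carbon. The varied group thus sits directly on an atom that gains a bond. Does the barrier respond to a change at this position, and in which direction? Does the new bond stand at a different stage at the saddle point?

The level is ωB97M-V/def2-TZVP//B3LYP-D3(BJ)/def2-SVP in the gas phase, the energies are given in electronic energy and a barrier is counted from the minimum at the reactant end of the path, unless something else is named. For this pair of chains, from the 3-pyridyl member to the (methoxycarbonyl)methyl member the barrier in electronic energy above the minimum at the reactant end of the path at ωB97M-V/def2-TZVP//B3LYP-D3(BJ)/def2-SVP in the gas phase goes down by 2.0 kcal/mol, from 3.4 kcal/mol to 1.4 kcal/mol.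

The bond to examine at the saddle point is C4-N1, with the varied group on one of its two atoms. The bond orders are of Wiberg's kind, in the IAO basis, at B3LYP-D3(BJ)/def2-SVP. How long is C4-N1 in each member, and how much of its change in bond order has it made? In the calculation, the transition state is early in both members, and the two members are about the same in the C4-N1 distance and the share of its change in bond order that C4-N1 has made, all at the transition state.

Where does each path end? Both run to a five-membered ring, with the triple bond at C4 and the formal charges on N2 and N8 gone from the drawing. For the end of the step, the computed result is that the reaction energy in electronic energy between the minima at the two ends of the path at ωB97M-V/def2-TZVP//B3LYP-D3(BJ)/def2-SVP in the gas phase for the (methoxycarbonyl)methyl member, -63.6 kcal/mol, is lower than that for the 3-pyridyl member, -59.9 kcal/mol.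

The two barriers can also be set side by side where the geometries were optimised. The calculation shows a barrier for the 3-pyridyl member of 4.0 kcal/mol in electronic energy above the minimum at the reactant end of the path at B3LYP-D3(BJ)/def2-SVP in the gas phase, beside a barrier for the (methoxycarbonyl)methyl member of 2.8 kcal/mol in electronic energy above the minimum at the reactant end of the path at B3LYP-D3(BJ)/def2-SVP in the gas phase.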